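The bonds that have to be made and broken can be read from the labelled reaction, `c1cc([C@H:8]2[N:5]=[CH:2][CH2:9]2)ccn1>>c1cc(/[CH:8]=[N:5]\[CH:2]=[CH2:9])ccn1`. Four bonds are at stake, all among the same four atoms: C9-C8, C9-C2, N5-C8 and C2-N5. The reactant holds these atoms in a four-membered ring, running C8, N5, C2, C9 and back to C8, with a double bond between C2 and N5 and single bonds everywhere else in the ring. The product holds them in an open chain, running C8, N5, C2, C9, with a double bond at each end of the chain and a single bond in its middle. As drawn, from left to right, this step is a four-electron ring opening of a 1-azetine.

Now the account of each bond. C9-C8 breaks. It is the one bond lost outright, and no new bond forms between atoms that were unbonded in the reactant. C9-C2 rises to a double bond. N5-C8 rises to a double bond. C2-N5 drops to a single bond. The nitrogen N5 keeps C8 and C2 as its two neighbours on both sides of the arrow, so it stands inside the chain, while C8 and C9, directly joined in the reactant, become the two ends of the chain.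

The groups on these atoms are few. C8 is the one substituted atom of the four: it carries a pyridine ring, joined through the ring carbon opposite the pyridine nitrogen, and one hydrogen, and it is drawn as a stereocentre in the reactant. In the product C8 carries the same pyridine ring and the same hydrogen, and it is the carbon of an imine, with no stereocentre left. N5 bears no group at all. C2 carries one hydrogen on both sides of the arrow. C9 carries two hydrogens on both sides, and in the product it is the methylene end of a vinyl group on N5. One end of the breaking bond is thus the carbon that bears the pyridine ring, and the other end is an unsubstituted methylene carbon. No bond of the pyridine ring stands among the four. The product is drawn with the pyridine ring and the vinyl group on the same side of the new carbon-nitrogen double bond.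

At B3LYP-D3(BJ)/def2-SVP in the gas phase: electronic energies, counted from the minimum at the reactant end of the path; a bond's progress is the share made of its change in Wiberg bond order between the path's two ends. 34.3 kcal/mol is the barrier, -6.3 kcal/mol the reaction energy. The saddle point in numbers: C9-C8 2.16 Å (bond order 0.53). There the breaking bond has come 47% of its way; in its class, 284 steps computed alike, the median is 46% and eight of ten lie between 44% and 50%: this step lies inside that span. Halved at the median of their reaction energies, -6.2 kcal/mol, these steps show a median of 45% at the saddle points of the more downhill half and of 47% in the other half: in this class the bonds have come less far at the saddle points of the more downhill steps; this step is of the more downhill half. Three classes computed alike, in the order of their median reaction energies, each with that median and with the median of how far the bonds have come at its saddle points: a 1,3-dipolar cycloaddition of an azide to an alkyne, 145 steps: -66.6 kcal/mol, 22%; a [2+2] cycloaddition of two ketenes to a 4-alkylidene beta-lactone (the diketene type), 251 steps: -30.8 kcal/mol, 33%; this step's class, 284 steps: -6.2 kcal/mol, 46%. A next step of this step's class has 4 points to allow for around the class's median: eight of ten or more of its steps keep within that; less far the more downhill that next step is.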